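`COC(=O)[N-:6][N+:4](C)=[CH2:8].N#CC[CH:9]=[CH2:5]>>COC(=O)[N:6]1[N:4](C)[CH2:8][CH2:5][C@@H:9]1CC#N`

`COC(=O)[N-:6][N+:4](C)=[CH2:8].C[CH:9]=[CH2:5]>>COC(=O)[N:6]1[N:4](C)[CH2:8][CH2:5][C@H:9]1C`

Taken from left to right as drawn, the one reaction is a 1,3-dipolar cycloaddition of an azomethine imine to an alkene and so is the other.

The left-hand side of the cyanomethyl member and of the methyl member holds the same azomethine imine: N4 carries a positive charge, a methyl group and a double bond to the methylene carbon C8, and it is joined to N6, which carries a negative charge and an ester group. Beside it stands an alkene in each member, with a methylene end at C5 and a double bond to C9, which bears one hydrogen and the group that varies. The right-hand side of each member is one neutral molecule built on a five-membered ring of two nitrogens and three carbons. Two bonds are new there, the same two in both members: C8-C5 forms between the two methylene carbons, and N6-C9 forms between the ester-bearing nitrogen and the alkene carbon that carries the group. C8-N4 drops to a single bond, C5-C9 drops to a single bond, and the formal charges on N4 and N6 are gone. The cyanomethyl member has a cyanomethyl group on C9, the methyl member a methyl group on C9. The changed group therefore sits directly on an atom whose bonds change, on each side of the reaction. In the cyanomethyl member, a methylene carbon links C9 to the cyano group.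

A difference of 1.0 kcal/mol or less is too close to call; above that, the lower reaction energy is the more negative or less positive one; the four numbers rest on the structures optimised in the gas phase; the four reaction energies are electronic energies, computed at B3LYP-D3(BJ)/def2-SVP; either member's reaction energy is a difference between the separate, relaxed molecules of the two sides: right-hand side less left-hand side.

The cyanomethyl member has a reaction energy of -55.2 kcal/mol in the gas phase, the methyl member one of -50.9 kcal/mol; the cyanomethyl member's reaction energy is the lower of the two, by 4.3 kcal/mol.

Taken in a conductor-like polarizable continuum model of toluene, the reaction energy is -52.4 kcal/mol in the cyanomethyl member's case and -49.0 kcal/mol in the methyl member's: the cyanomethyl member is lower in reaction energy by 3.4 kcal/mol.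

On paper, the methyl member's reaction forwards and the cyanomethyl member's backwards add up to an exchange, whose energy is the methyl member's reaction energy less the cyanomethyl member's.

From the gas phase to the conductor-like model of toluene, +2.8 kcal/mol is the shift of the cyanomethyl member's reaction energy and +1.9 kcal/mol that of the methyl member's; the difference between the two changes by 0.9 kcal/mol, from +4.3 kcal/mol to +3.4 kcal/mol.

Within the class (113 counted pairs from 146 reactions), this change of medium shifts a reaction energy by 2.3 kcal/mol and the difference within a pair by 0.5 kcal/mol, median sizes; in eight pairs out of ten the difference changes by at most 0.8 kcal/mol; 82 pairs can be ranked in the gas phase, and in the conductor-like model of toluene the ranking is unchanged in 75, reversed in none and lost, as too close, in 7; this pair was itself counted.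

On a further pair from this class, take the difference as it stands in the gas phase and use that value in the conductor-like model of toluene: eight pairs out of ten stay within 0.8 kcal/mol; of the 82 ranked pairs the ranking survives in 75; one reaction energy alone shifts by 2.3 kcal/mol in the median, at least double the 0.5 kcal/mol of a difference; whether the continuum model is right in itself, these counts do not say.

Held against that rule, this pair's difference changes by 0.9 kcal/mol, outside the rule's 0.8 kcal/mol; in the gas phase as in the conductor-like model of toluene, the lower reaction energy belongs to the cyanomethyl member.

How often such an estimate holds was counted on some computed cases of the class; for further cases it may hold less often.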